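As drawn, the reactant `C/[CH:1]=[CH:3]/[CH2:2][CH2:4]/[CH:9]=[CH:7]/c1ccoc1` carries its two substituents at the two ends of a six-carbon chain, and each stands directly on a reacting atom. A methyl group sits on C1. A furan ring sits on C7, attached through a ring carbon that is separated from the ring oxygen by one further carbon. Read along the chain, the reacting atoms run C1, C3, C2, C4, C9, C7. One double bond joins C1 and C3, a second joins C9 and C7, and each is drawn trans. C3 and C9 each carry one hydrogen and no substituent. C2 and C4 are the two methylene carbons in the middle of the chain, joined to each other by a single bond.

In the reaction, C1-C7 forms, joining the two substituted ends of the chain, and C2-C4 breaks, parting the two methylene carbons. The six reacting atoms make up a ring at the transition state. C3-C2 rises to a double bond, and C4-C9 rises to a double bond. C1-C3 drops to a single bond, and C9-C7 drops to a single bond.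

The product `C[C@@H:1]([CH:3]=[CH2:2])[C@@H:7](c1ccoc1)[CH:9]=[CH2:4]` is an open-chain isomer of the reactant. The new bond between C1 and C7 is its central bond. The methyl group stays on C1, which also bears one hydrogen and a vinyl group made of C3 and C2. The furan ring stays on C7, which also bears one hydrogen and a vinyl group made of C9 and C4. C2 and C4 are now the terminal methylene ends of the molecule, and C1 and C7 are two neighbouring stereocentres, each drawn with a defined configuration.

This reaction's class has a card, which rests on 36 reactions of our own computing; each is, as drawn, a Cope rearrangement, and has a path that joins its two ends; all of them are computed here along the path that passes through a chair-shaped saddle point, and start from a 1,6-disubstituted 1,5-diene. Energies are electronic energies at ωB97M-V/def2-TZVP//B3LYP-D3(BJ)/def2-SVP in the gas phase; a barrier counts from the minimum at the reactant end of the path. The card's barriers have a median of 39.5 kcal/mol; eight of ten lie between 38.3 kcal/mol and 41.6 kcal/mol. How far such an estimate carries, the members show: left out in turn and given the median of the others, they are missed by 1.0 kcal/mol on the mean; for 86% of them the estimate lies within two kcal/mol. For this reaction the estimate, the median of the other members, is 39.5 kcal/mol. The barrier from the calculation itself is 40.0 kcal/mol. Against the card's middle eight tenths this barrier lies inside the span. The estimate is 0.5 kcal/mol too low; this miss is about as large as the card's mean error, 1.0 kcal/mol. At the saddle point, for C1-C7 eight of ten of the card's reactions have 2.11 Å to 2.17 Å, the card estimates 2.15 Å, and the calculation gives 2.17 Å; for C2-C4 eight of ten of the card's reactions have 2.16 Å to 2.28 Å, the card estimates 2.23 Å, and the calculation gives 2.26 Å. The saddle point is central, judged by how far the bond changes have come.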